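Bonds to make and break in `Fc1ccccc1[C:4]#[CH:6].C[B:2](Cl)[Cl:8]>>C[B:2](Cl)/[C:4](c1ccccc1F)=[CH:6]\[Cl:8]`: C4-B2 forms, C6-Cl8 forms, B2-Cl8 breaks. As drawn, from left to right, this step is a haloboration of an alkyne, boron and the halogen adding to one side over four centres. Partner A is `[CH:6]#[C:4]c1ccccc1F`, which bears C4 and C6, and partner B is `C[B:2](Cl)[Cl:8]`, which bears B2 and Cl8. Reading the drawing: C4 carries the fluorophenyl ring and C6 carries the terminal hydrogen. B2 holds a methyl group and two chlorines. Cl8 is the one that moves, ending on C6, while the methyl group and the other chlorine stay on boron.

Three things to settle for myself. Which partner hands electrons to which? Do the three bonds change in concert, or does one run out in front? How high is the pass, and where does the step end?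

Electrons come up for a start, with the frontier orbitals: the gap from the HOMO of partner A to the LUMO of partner B at B3LYP-D3(BJ)/def2-SVP, 5.5 eV, is smaller than the gap from the HOMO of partner B to the LUMO of partner A at B3LYP-D3(BJ)/def2-SVP, 7.1 eV. Charges are IAO charges and bond orders are Wiberg bond orders in the IAO basis, at B3LYP-D3(BJ)/def2-SVP. At the saddle point, partner A has given up 0.30 e of charge at the transition state, and partner B has taken up 0.30 e of charge at the transition state. The migrating chlorine deserves its own look: beside -0.08 e on Cl8 at the reactant end of the path stands -0.19 e on Cl8 at the transition state.

Now the geometry. What do the reacting atoms look like at the saddle point? The optimised structure has lengths of 1.74 Å for C4-B2 and 2.47 Å for C6-Cl8 and 1.95 Å for B2-Cl8. For scale, the path starts from B2-Cl8 at 1.77 Å at the reactant end of the path. The new bonds finish as C4-B2 at 1.58 Å at the product end of the path and C6-Cl8 at 1.75 Å.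

How far has each new bond come? C4-B2 has covered 63% of the way to its product bond order at the transition state, and C6-Cl8 has covered 20% of the way to its product bond order. For the sequence along the path, along the path C4-B2 changes before C6-Cl8, and along the path B2-Cl8 lags behind C4-B2. For the two bonds of the migrating chlorine, along the path C6-Cl8 and B2-Cl8 change together. Over the whole set, the three forming and breaking bonds have made 39% of their change in bond order on average at the transition state. The calculation assigns the step a synchronicity of 0.70 at the transition state. The saddle point is early, and the path runs in one stage.

Now the pass itself. The setting, unless another is named: enthalpy, ωB97M-V/def2-TZVP//B3LYP-D3(BJ)/def2-SVP, the gas phase, with a barrier measured from the complex of the two partners. Getting over the saddle point takes a barrier that comes to 21.9 kcal/mol in enthalpy above the complex of the two partners at ωB97M-V/def2-TZVP//B3LYP-D3(BJ)/def2-SVP in the gas phase. As for where the step ends, the path closes on a -6.2 kcal/mol reaction energy in enthalpy between the minima at the two ends of the path at ωB97M-V/def2-TZVP//B3LYP-D3(BJ)/def2-SVP in the gas phase.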